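`C[N:5]1C[CH:4]1[OH:6].[H]/[N:2]=[N:10]\[H]`

Notes to self, written so that I can redo this by hand from the drawings alone. In step 1 N2-H6 and N5-N10 form and O6-H6 and N5-C4 break. What that leaves behind is one open-chain molecule, where there were a three-membered ring and a two-nitrogen partner.

The reactants are `CN1CC1O` and `[H]/N=N\[H]`, with labels `C[N:5]1[CH2:3][CH:4]1[OH:6]` and `[H]/[N:2]=[N:10]\[H]`. In the ring compound N5, C3 and C4 make up the three-membered ring. N5 carries a methyl group, C3 is a methylene, and C4 carries the hydroxyl group, which is O6 with H6 on it. The partner is two nitrogens, N2 and N10, joined by a double bond, each with one hydrogen.

Now set the reactant side against the product side. H6 sits on O6 in the reactant and on N2 in the product. N5 has C4 as a ring neighbour in the reactant and N10 as a neighbour in the product. The product is `CN(CC=O)NN`, with labels `C[N:5]([NH:10][NH2:2])[CH2:3][CH:4]=[O:6]`. Reading it atom by atom: the ring is gone, and N5 holds the methyl group, C3 and N10. C3 is a methylene between N5 and C4. C4 is the carbon of an aldehyde group. C4-O6 rises to a double bond and N10-N2 drops to a single bond, both as drawn. N2 sits at the tip of the chain with two hydrogens, one of them H6.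

At the saddle point the reacting atoms form a ring of six atoms: N2, H6, O6, C4, N5 and N10. How far has each of the four bonds come in that one picture? A word on terms: by bond order is meant the Wiberg bond order in the IAO basis, by charge the IAO charge, at B3LYP-D3(BJ)/def2-SVP on the data set's geometries. The optimised geometry has lengths of 1.14 Å for N2-H6 and 1.96 Å for N5-N10 and 1.41 Å for O6-H6 and 1.57 Å for N5-C4 at the saddle point of step 1. The two forming bonds show an N2-H6 bond order of 0.61 and an N5-N10 bond order of 0.45. The two breaking bonds show an O6-H6 bond order of 0.28 and an N5-C4 bond order of 0.76. The two bonds that only change their order stand at a C4-O6 bond order of 1.27 and an N10-N2 bond order of 1.50.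

How high does this picture sit? A barrier counts from the side before its step, each molecule optimised on its own; all energies are electronic energies, without zero-point or thermal corrections, at B3LYP-D3/TZVP in the gas phase. From the RGD1 data set come the energies, at B3LYP-D3/TZVP; from us the bond orders and charges, at B3LYP-D3(BJ)/def2-SVP on its geometries; the set tied each saddle point to its reaction by a trained classifier and reports no path followed from any of them at a DFT level. The climb comes out as a barrier of 17.8 kcal/mol for step 1. The product side comes with a reaction energy of -28.9 kcal/mol for step 1.

Before the next step, the bookkeeping. One atom, one label, from the first structure to the last: that is our bookkeeping. Among like atoms of a molecule the calculations do not say which one carries a label on.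

In step 2 N10-C4 forms and C3-C4 and N5-N10 break. In the reactant of this step, `C[N:5]([NH:10]N)[CH2:3][CH:4]=O`, the atoms N5, C3 and C4 are bonded in a row, and N10 is bonded to N5. C4 and N10 are two atoms apart there, with C3 and N5 between them. Those four atoms are the ones to watch. The products are `C=NC` and `NNC=O`, with labels `C[N:5]=[CH2:3]` and `[NH2:2][NH:10][CH:4]=[O:6]`. In the two-carbon fragment N5 holds its methyl group and C3, nothing else. C3-N5 rises to a double bond as drawn. In the other fragment C4 is bonded to N10 where C3 stood in the reactant, and the chain reads N2, N10, C4, O6. The aldehyde oxygen stays double-bonded to C4 on both sides of this step. One molecule has become two.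

At the saddle point the reacting atoms form a ring of four atoms: N10, C4, C3 and N5. Which of the three bonds has come how far? The geometry there has lengths of 1.57 Å for N10-C4 and 1.73 Å for C3-C4 and 1.93 Å for N5-N10 at the saddle point of step 2. The forming bond shows an N10-C4 bond order of 0.79. The two breaking bonds show a C3-C4 bond order of 0.66 and an N5-N10 bond order of 0.50. The fourth side of that ring stands at a C3-N5 bond order of 1.19. For the energy I note a barrier of 48.9 kcal/mol for step 2. Next to it belongs a reaction energy of -21.3 kcal/mol for step 2. In the other direction there is a reverse barrier of 70.2 kcal/mol for step 2.

From the first structure to the last, by the labels: N2-H6 and N10-C4 are there at the end and were not at the start; O6-H6, N5-C4 and C3-C4 were there at the start and are not at the end; N5-N10 forms and breaks again on the way.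

Now the chain of steps as a whole. The data set computed each step by itself, as a separate entry. Laying them end to end is our doing: one entry's product is the next entry's reactant, and its energies in the two entries agree within 0.05 kcal/mol. Nothing in the numbers says that a molecule would take this road.

For the middle of the chain there is the product of step 1 lying 28.9 kcal/mol below the starting molecules. On turning round at that point: from the product of step 1 the way back is lower than the way on: 46.7 kcal/mol back over step 1's saddle point, 48.9 kcal/mol on over step 2's. On where it all finishes: the end of this chain lies 50.2 kcal/mol below the starting molecules. On the two barriers side by side: step 2 has the largest barrier, 48.9 kcal/mol, which is also the largest rise to any later saddle point: judged by electronic energy, it is the slowest step of this chain. On the bookkeeping for the second saddle point: step 2's barrier, 48.9 kcal/mol, is counted from the product of step 1, which lies 28.9 kcal/mol below the starting molecules: so the saddle point of step 2 lies 20.0 kcal/mol above the starting molecules. And for the top: the saddle point of step 2, 20.0 kcal/mol above the starting molecules, is the highest point of this chain.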